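Question: for the addition `C=C[C:9]#[N+:3][O-:6].CC[C:1](C)=[CH2:4]>>C=C[C:9]1=[N:3][O:6][C@:1](C)(CC)[CH2:4]1`, what would a reader of the bare structures forecast for the barrier, the forming distances and the position of the saddle point, and what does the calculation return on each item?

The forecaster thought of a dipolar cycloaddition in which both new bonds would form in one event and a five-membered heterocycle would close. It reasoned that the carbon end of the dipole would seek the unsubstituted methylene end of the alkene. It reasoned that the oxygen end would go to the carbon that carries the methyl and ethyl groups. The forecaster argued that those two alkyl groups would hold the oxygen back, so the carbon-carbon contact was expected to be the shorter of the two at the saddle point. The forecaster assumed that the vinyl group on the dipole should take something off the barrier, while the alkyl groups were expected to add something to it. The forecaster judged that trading pi bonds for two sigma bonds should release much energy, so the saddle point was expected to come early with long forming bonds. To the forecaster the cost of joining two free molecules into one should come on top of the electronic barrier, and the barrier it guessed was reached in that way.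

Now the structures and the calculation. To fix the names, partner A is `C=C[C:9]#[N+:3][O-:6]`, which bears N3, O6 and C9, and partner B is `[CH2:4]=[C:1](C)CC`, which bears C1 and C4. As drawn, C9-C4 forms and O6-C1 forms. The drawn triple bond C9-N3 drops to a double bond, and C4-C1 drops to a single bond. The product `C=C[C:9]1=[N:3][O:6][C@:1](C)(CC)[CH2:4]1` holds a ring of five atoms, with the vinyl group still on C9 and the methyl and ethyl groups on C1.

The geometry of the saddle point comes before any energy. The reacting atoms form a ring of five atoms there, and the optimised structure has a single imaginary frequency of 396i cm-1. Along the carbon-carbon contact it shows C9-C4 measuring 2.24 Å at the transition state, against C9-C4 measuring 1.51 Å at the product end of the path. The blind forecast of 2.15 Å for C9-C4 at the transition state is 0.09 Å shorter than the calculated value and counts as a hit. The oxygen contact is the other distance to read: the same structure has O6-C1 measuring 2.45 Å, against O6-C1 measuring 1.47 Å at the product end of the path. On this second distance, the blind forecast of 2.40 Å for O6-C1 at the transition state is 0.05 Å shorter than the calculated value and counts as a hit.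

How far have the bonds changed at that point? A convention is needed here: by bond order is meant the Wiberg bond order in the IAO basis, by charge the IAO charge, at B3LYP-D3(BJ)/def2-SVP. For the two new contacts, the bond order of C9-C4 at the transition state, 0.28, is larger than that of O6-C1, 0.16. Among the bonds already present, the calculation finds C9-N3 with a bond order of 2.05 at the transition state and C4-C1 with a bond order of 1.65. Expressed as progress, on average the two forming bonds stand at 23% of their change in bond order. The motion along the imaginary mode can be divided between the two contacts: of the stretching of the two forming bonds in the imaginary mode, C9-C4 makes up 73%. The path itself is simple, as the path has a single stage. As to where the saddle point lies on it, the blind forecast that the transition state would be early holds: the saddle point is early.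

The frontier orbitals and the flow of charge are the next thing to ask about. Between the two pairings of orbitals, the gap from the HOMO of partner B to the LUMO of partner A at B3LYP-D3(BJ)/def2-SVP, 5.1 eV, is smaller than the gap from the HOMO of partner A to the LUMO of partner B at B3LYP-D3(BJ)/def2-SVP, 7.2 eV. In the count of charge, partner B has given up 0.07 e of charge at the transition state.

Only the energies remain, and they need their convention: the level is ωB97M-V/def2-TZVP//B3LYP-D3(BJ)/def2-SVP in the gas phase and the energies are given in free energy (low modes after Grimme, 1 M), unless something else is named; a barrier is counted from the separated molecules. For the whole reaction the computed result is a reaction energy in free energy (low modes after Grimme, 1 M) between the separate, relaxed molecules of the two sides at ωB97M-V/def2-TZVP//B3LYP-D3(BJ)/def2-SVP in the gas phase that comes to -37.4 kcal/mol. The climb to the saddle point comes out as a barrier in free energy (low modes after Grimme, 1 M) above the separated molecules at ωB97M-V/def2-TZVP//B3LYP-D3(BJ)/def2-SVP in the gas phase that comes to 23.9 kcal/mol. The blind forecast of 23.0 kcal/mol for the barrier in free energy (low modes after Grimme, 1 M) above the separated molecules at ωB97M-V/def2-TZVP//B3LYP-D3(BJ)/def2-SVP in the gas phase lies 0.9 kcal/mol under the calculated value and counts as a hit.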